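What can be read off the structures before any number is asked for? The reactant `[CH:9]#[C:7][C:2]#[N:3]` is a chain of four heavy atoms. H9 sits on the terminal alkyne carbon C9, C9 is triply bonded to C7, C7 is singly bonded to C2, and C2 carries the nitrile nitrogen N3. The product `[NH:3]=[C+:2][C:7]#[C-:9]` keeps the same chain. As drawn, C9 is left bare with a formal negative charge, C2 carries a formal positive charge, and the former H9 is on N3. Two bonds change in connectivity: C9-H9 breaks and N3-H9 forms. The reacting atoms H9, C9, C7, C2 and N3 make up a ring of five atoms at the transition state.

What would one expect from this alone? The forecaster reasoned that a strong bond to hydrogen on an alkyne carbon has to be torn out and that a linear skeleton has to be deformed. It thought that the lone pair of the nitrogen lies along the axis of the chain and that no group stands by to relay the hydrogen, so it expected a very high barrier. The forecaster judged the product to be the much less stable species, so the transition state should come late. It reasoned that the hydrogen must detach and travel before the distant nitrogen can bind it, so the bond to carbon should change before the bond to nitrogen. It pictured a phase of skeletal bending followed by the transfer itself, which would make two stages through one transition state.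

Before any of this can be tested, the conventions have to be known. On the energies, barriers are counted from the minimum at the reactant end of the path; unless something else is named they are given in electronic energy, in the gas phase, at B3LYP-D3(BJ)/def2-SVP. On the bonds, by bond order is meant the Wiberg bond order in the IAO basis, by charge the IAO charge.

Where do the two bonds to H9 stand on the way up, and what has been paid there? The calculation gives this answer: 21% into the stretch of the path in which the bonds change, the electronic energy at B3LYP-D3(BJ)/def2-SVP in the gas phase stands at 105.7 kcal/mol above the minimum at the reactant end of the path; N3-H9 is 1.68 Å long (bond order 0.11), C9-H9 is 1.24 Å long (0.74).

How high is the top? The calculation gives a barrier of 114.8 kcal/mol in electronic energy above the minimum at the reactant end of the path at B3LYP-D3(BJ)/def2-SVP in the gas phase. A second functional on the same geometries gives a barrier of 110.6 kcal/mol in electronic energy above the minimum at the reactant end of the path at ωB97M-V/def2-TZVP//B3LYP-D3(BJ)/def2-SVP in the gas phase. On the height: the blind forecast of 75.0 kcal/mol for the barrier in electronic energy above the minimum at the reactant end of the path at B3LYP-D3(BJ)/def2-SVP in the gas phase came out 39.8 kcal/mol too low.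

Where on the path does that top lie? By the calculation, the transition state comes at 41% of the stretch of the path in which the bonds change. On its position: the blind forecast that the transition state would be late does not hold: judged by how far the bond changes have come, the transition state is central.

What does H9 look like beyond the top, on the product side? There the calculation finds that 73% into the stretch of the path in which the bonds change, the electronic energy at B3LYP-D3(BJ)/def2-SVP in the gas phase stands at 98.5 kcal/mol above the minimum at the reactant end of the path; N3-H9 is 1.08 Å long (bond order 0.72), C9-H9 is 1.92 Å long (0.10).

Does one bond to H9 go ahead of the other? By the calculation, C9-H9 reaches half of its change at 40% of the stretch of the path in which the bonds change, and N3-H9 reaches half of its change at 48% of that stretch. On the sequence: the blind forecast that C9-H9 would change before N3-H9 along the path has the numbers leaning in its favour: they put C9-H9 ahead, though not by enough on every measure for a firm call.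

One question remains, the number of stages. On the shape of the path: the forecast that the path would run in two stages does not hold: the path has a single stage.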